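In `[H]/[N:9]=[CH:6]\CN.C=[CH:5][NH2:2]>>C=[CH:5][NH:9][CH:6](CN)[NH2:2]`, the imine carbon C6 carries one hydrogen and an aminomethyl group, its double-bond partner N9 carries one hydrogen, and in the vinylamine C5 carries one hydrogen, the amino nitrogen N2 and a double bond to a methylene end.

Sorted by what happens to the bonds, this step stands with steps that start from two molecules, from a public data set, recomputed at one level, in which likewise two carbon-nitrogen bonds form, a carbon-nitrogen bond breaks and a carbon-nitrogen double bond becomes a single bond. Of a structure only the changing bonds, and which of them have an atom in common, decide on membership; 10 non-hydrogen atoms is the largest member's size.

The molecule on the left is a small imine whose side chain ends in a free amino group, one carbon away from C6. The molecule on the right is an amine whose nitrogen N2 is bonded directly to the vinyl carbon C5. Four atoms react: C6, N9, C5 and N2. C6-N2 forms, joining the amino nitrogen to the imine carbon. N2-C5 breaks, which takes that nitrogen off the vinyl carbon. N9-C5 forms, joining the imine nitrogen to that same vinyl carbon. C6-N9 drops to a single bond. At the saddle point the reacting atoms form a ring of four atoms. The product is new in two bonds: C6 now bears N2 as an amino group beside N9, its hydrogen and the aminomethyl group, and N9 now bears the vinyl group, C6 and its hydrogen.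

Measured from the separated molecules, the two barriers share one level, B3LYP-D3(BJ)/def2-SVP in the gas phase, which also gave geometries and harmonic frequencies; in this class two molecules meet at the saddle point. No vibration is ever at rest; what all of them keep at absolute zero is the zero-point energy, and its change enters the barrier. A correction of +1.9 kcal/mol leads from this step's barrier of 50.8 kcal/mol in electronic energy to 52.7 kcal/mol with zero-point energy. Among 102 steps of this class the correction runs from +0.1 kcal/mol to +1.9 kcal/mol in four cases of five, with +1.2 kcal/mol as its median; the step told here lies at the upper end of that range. With 1.2 kcal/mol added, the electronic barrier met the barrier with zero-point energy within 1.1 kcal/mol in at least four of five counted steps; the same serves for a further step of the class. Checked on this step itself: 52.0 kcal/mol from the rule, 52.7 kcal/mol from the calculation, a distance of 0.7 kcal/mol, inside the margin.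

How often such an estimate holds was counted on some computed cases of the class; for further cases it may hold less often.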